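`CC[C:1]#[N+:5][CH2-:3].C=CC[CH:7]=[CH2:9]>>C=CC[C@@H:7]1[CH2:3][N:5]=[C:1](CC)[CH2:9]1`

`CC[C:1]#[N+:5][CH2-:3].C[Se][CH:7]=[CH2:9]>>CC[C:1]1=[N:5][CH2:3][C@H:7]([Se]C)[CH2:9]1`

Read from left to right, both reactions drawn here are of one class: each is a 1,3-dipolar cycloaddition of a nitrile ylide to an alkene.

A single group separates the two reactions: the allyl member carries an allyl group on C7 of the alkene, and the methylseleno member carries a methylseleno group on that atom. The other partner is common to both, a nitrile ylide with an ethyl group on C1, C1 triple-bonded to N5, a formal positive charge on N5 and a formal negative charge on the methylene carbon C3. The alkene of the allyl member is penta-1,4-diene, and that of the methylseleno member is methyl vinyl selenide. In each, the reacting double bond runs between C7 and the terminal methylene carbon C9. Two bonds form, C1-C9 and C3-C7, and as drawn neither reaction breaks a bond. C9-C7 drops to a single bond. The varied group sits directly on C7, an atom that gains a new bond to C3. In the allyl member, the second double bond of the diene lies beyond a methylene carbon and stands unchanged in the product. In the methylseleno member, selenium is the atom bonded to C7. Each product is a five-membered ring of C1, C9, C7, C3 and N5, with C1 and N5 joined by a double bond and the allyl or methylseleno group on C7, a stereocentre as drawn.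

The kind of energy and the medium stay the same throughout: electronic energy, in the gas phase; the energies at both levels rest on the geometries optimised at B3LYP-D3(BJ)/def2-SVP; which barrier is the lower is said only for gaps over 1.0 kcal/mol; the two barriers have the same kind of zero: the separated molecules.

At M06-2X/def2-TZVP one finds a barrier of 6.8 kcal/mol for the allyl member and of 5.2 kcal/mol for the methylseleno member; the gap is 1.6 kcal/mol, and the lower barrier is the methylseleno member's.

The allyl member comes to a barrier of 6.6 kcal/mol at ωB97M-V/def2-TZVP, the methylseleno member to one of 4.6 kcal/mol: the methylseleno member has the lower barrier, by 2.0 kcal/mol.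

From M06-2X/def2-TZVP to ωB97M-V/def2-TZVP the allyl member's barrier moves by -0.2 kcal/mol and the methylseleno member's by -0.6 kcal/mol; taken as the methylseleno member's barrier less the allyl member's, the gap is -1.6 kcal/mol at M06-2X/def2-TZVP and -2.0 kcal/mol at ωB97M-V/def2-TZVP, a move of 0.4 kcal/mol.

With 177 pairs of 187 reactions of this class counted, 0.2 kcal/mol is the median size of a barrier's move and 0.2 kcal/mol that of a gap's; eight of ten gaps move by 0.4 kcal/mol or less; where the gap is called at M06-2X/def2-TZVP, in 133 pairs, the order holds at ωB97M-V/def2-TZVP in 129, turns in none and is too close to call in 4; the class's count takes in this pair too.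

If a further pair of this class is in question, the gap at M06-2X/def2-TZVP carries over to ωB97M-V/def2-TZVP as it is, within 0.4 kcal/mol in eight cases of ten; the barriers themselves move no further in this class: 0.2 kcal/mol in the median against 0.2 kcal/mol; how true either level is lies outside these numbers.

This pair's own move of the gap, 0.4 kcal/mol, lies within the 0.4 kcal/mol that covers eight cases of ten; and the order stands: the lower barrier is the methylseleno member's at M06-2X/def2-TZVP and at ωB97M-V/def2-TZVP.

How often such an estimate holds was counted on some computed cases of the class; for further cases it may hold less often.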